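In `Brc1ccc([C@@H:6]([O:1][CH:4]=[CH2:2])[CH:9]=[CH2:5])cc1` the oxygen O1 links two unsaturated arms. On one side it carries the vinyl group made of C4 and the terminal methylene C2. On the other side it is bonded to C6, a stereocentre that also bears the para-bromophenyl ring and a second vinyl group, C9 with its terminal methylene C5. The two methylene ends carry only hydrogen. Counting from O1 through C4, C2, C5, C9 and C6 gives six atoms, so a ring of six reacting atoms can close at the transition state, and the calculation locates it in a chair shape. Within that ring C2-C5 forms and O1-C6 breaks. C4-O1 rises to a double bond and C6-C9 rises to a double bond, while C2-C4 drops to a single bond and C9-C5 drops to a single bond. The outcome is the aldehyde `Brc1ccc(/[CH:6]=[CH:9]\[CH2:5][CH2:2][CH:4]=[O:1])cc1`, in which the new alkene stands next to the arene.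

From the structures alone, the forecaster reasoned that the parent ether without the aryl group would set the scale of the barrier. It reasoned that the aryl ring on C6 should stabilise the carbon from which oxygen departs, so that the barrier would come out below that of the parent. The remote bromine was expected to change little, and the unsubstituted termini C2 and C5 were expected to add no penalty in the chair. For the reaction energy, the forecaster argued that trading an ether linkage and an alkene for a carbonyl group and a carbon-carbon single bond should release much energy. It thought that conjugation of the new alkene with the arene would add to this, and that the lost stabilisation of the enol ether would take some of it back.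

A height needs a convention: the level is ωB97M-V/def2-TZVP//B3LYP-D3(BJ)/def2-SVP in the gas phase and the energies are given in electronic energy, unless something else is named; a barrier is counted from the reactant at its lowest located minimum. For this saddle point the calculation gives a 31.9 kcal/mol barrier in electronic energy above the reactant at its lowest located minimum at ωB97M-V/def2-TZVP//B3LYP-D3(BJ)/def2-SVP in the gas phase. Regarding the height, the blind forecast of 25.0 kcal/mol for the barrier in electronic energy above the reactant at its lowest located minimum at ωB97M-V/def2-TZVP//B3LYP-D3(BJ)/def2-SVP in the gas phase lies 6.9 kcal/mol under the calculated value. The product side lies at a reaction energy in electronic energy between the separate, relaxed molecules of the two sides at ωB97M-V/def2-TZVP//B3LYP-D3(BJ)/def2-SVP in the gas phase that comes to -18.0 kcal/mol. The blind forecast of -22.0 kcal/mol for the reaction energy in electronic energy between the separate, relaxed molecules of the two sides at ωB97M-V/def2-TZVP//B3LYP-D3(BJ)/def2-SVP in the gas phase lies 4.0 kcal/mol under the calculated value.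

The same saddle point can also be counted from another starting point. Following the path back from the chair leads to a minimum of its own, and from there one finds a 28.5 kcal/mol barrier in electronic energy above the minimum at the reactant end of the path at ωB97M-V/def2-TZVP//B3LYP-D3(BJ)/def2-SVP in the gas phase.

Next comes the level of theory, with the geometries kept as they are: on the geometries optimised at B3LYP-D3(BJ)/def2-SVP, the saddle point's and those of the minima on both sides, the barrier in electronic energy above the reactant at its lowest located minimum in the gas phase comes to 25.4 kcal/mol at B3LYP-D3(BJ)/def2-SVP, 23.2 kcal/mol at B3LYP-D3(BJ)/6-31G(d), 32.6 kcal/mol at M06-2X/def2-TZVP, 33.1 kcal/mol at ωB97X-D/def2-SVP and 31.9 kcal/mol at ωB97M-V/def2-TZVP. Against the geometry's own level, going from B3LYP-D3(BJ)/def2-SVP to B3LYP-D3(BJ)/6-31G(d)//B3LYP-D3(BJ)/def2-SVP, in electronic energy in the gas phase, lowers the barrier, counted from the reactant at its lowest located minimum, by 2.2 kcal/mol. With another functional and basis, going from B3LYP-D3(BJ)/def2-SVP to M06-2X/def2-TZVP//B3LYP-D3(BJ)/def2-SVP, in electronic energy in the gas phase, raises the barrier, counted from the reactant at its lowest located minimum, by 7.1 kcal/mol. Finally, going from B3LYP-D3(BJ)/def2-SVP to ωB97X-D/def2-SVP//B3LYP-D3(BJ)/def2-SVP, in electronic energy in the gas phase, raises the barrier, counted from the reactant at its lowest located minimum, by 7.6 kcal/mol.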